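Take the reaction as drawn: `FC(F)(F)[C:4]([CH:2]=[CH2:6])=[CH2:1].CO/[CH:7]=[CH:8]/C=O>>CO[C@H:7]1[CH2:6][CH:2]=[C:4](C(F)(F)F)[CH2:1][C@@H:8]1C=O`. What I look at first are the groups on and next to the reacting carbons. On the diene, a trifluoromethyl group sits on C4, right beside the methylene end C1, while the other methylene end, C6, hangs on C2. On the other partner, a methoxy group sits on C7 and a formyl group on C8. Two bonds form, C6-C7 and C1-C8. C2-C4 rises to a double bond, while C6-C2, C4-C1 and C7-C8 each drop to a single bond.

As drawn, from left to right, this step is a Diels-Alder reaction.

The forecaster reasoned that the trifluoromethyl group would drain electron density from the diene and make it a poorer donor. It reasoned that the methoxy group on C7 would donate into the same double bond that the formyl group on C8 should activate. That push and pull should leave the double bond less reactive toward the diene. Both effects together should push the barrier above that of a simple diene and a simple formyl partner. The forecaster expected energy to be released as two pi bonds give way to two new single bonds in the ring. It expected the lost conjugation across the methoxy group, the double bond and the formyl group to trim that gain. The trifluoromethyl group moving onto a ring double bond should trim it as well.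

For the climb itself, unless the sentence names something else, read every energy as electronic energy at ωB97M-V/def2-TZVP on geometries from B3LYP-D3(BJ)/def2-SVP in the gas phase and every barrier as measured from the separated molecules. The transition state computed for this step is the exo one. The calculation gives the step a barrier that comes to 22.6 kcal/mol in electronic energy above the separated molecules at ωB97M-V/def2-TZVP//B3LYP-D3(BJ)/def2-SVP in the gas phase. The blind forecast of 24.5 kcal/mol for the barrier in electronic energy above the separated molecules at ωB97M-V/def2-TZVP//B3LYP-D3(BJ)/def2-SVP in the gas phase turned out 1.9 kcal/mol too high, which counts as a hit.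

The same saddle point can be quoted in other kinds of energy. With zero-point energy counted in, it shows a barrier that comes to 24.0 kcal/mol in electronic energy with zero-point energy above the separated molecules at ωB97M-V/def2-TZVP//B3LYP-D3(BJ)/def2-SVP in the gas phase. Enthalpy gives a barrier that comes to 23.3 kcal/mol in enthalpy above the separated molecules at ωB97M-V/def2-TZVP//B3LYP-D3(BJ)/def2-SVP in the gas phase. Next on the list is harmonic free energy, with a barrier that comes to 37.1 kcal/mol in free energy (harmonic, 1 atm) above the separated molecules at ωB97M-V/def2-TZVP//B3LYP-D3(BJ)/def2-SVP in the gas phase.

The treatment of low modes after Grimme places each vibration's entropy between that of a harmonic oscillator and that of a free rotor, closer to the rotor the softer the vibration, while zero-point energy and enthalpy stay harmonic. That treatment yields a barrier that comes to 38.0 kcal/mol in free energy (low modes after Grimme, 1 atm) above the separated molecules at ωB97M-V/def2-TZVP//B3LYP-D3(BJ)/def2-SVP in the gas phase. With the standard state switched, the harmonic treatment shows a barrier that comes to 35.2 kcal/mol in free energy (harmonic, 1 M) above the separated molecules at ωB97M-V/def2-TZVP//B3LYP-D3(BJ)/def2-SVP in the gas phase. The low-mode treatment on that same standard state shows a barrier that comes to 36.1 kcal/mol in free energy (low modes after Grimme, 1 M) above the separated molecules at ωB97M-V/def2-TZVP//B3LYP-D3(BJ)/def2-SVP in the gas phase.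

Now to where the step leads. The path has a reaction energy of -26.0 kcal/mol in electronic energy between the minima at the two ends of the path at B3LYP-D3(BJ)/def2-SVP in the gas phase. The path also has a reaction energy of -30.7 kcal/mol in electronic energy between the minima at the two ends of the path at ωB97M-V/def2-TZVP//B3LYP-D3(BJ)/def2-SVP in the gas phase. The separated molecules have a reaction energy of -41.5 kcal/mol in electronic energy between the separate, relaxed molecules of the two sides at ωB97M-V/def2-TZVP//B3LYP-D3(BJ)/def2-SVP in the gas phase. The blind forecast of -37.0 kcal/mol for the reaction energy in electronic energy between the separate, relaxed molecules of the two sides at ωB97M-V/def2-TZVP//B3LYP-D3(BJ)/def2-SVP in the gas phase turned out 4.5 kcal/mol too high.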